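`CC(C)(C)[C@@H:2]1[CH:5]=[CH:1][CH2:6][S:9]1(=O)=O>>CC(C)(C)/[CH:2]=[CH:5]/[CH:1]=[CH2:6].O=[S:9]=O`

`O=[N+]([O-])c1cccc([C@@H:2]2[CH:5]=[CH:1][CH2:6][S:9]2(=O)=O)c1>>O=[N+]([O-])c1cccc(/[CH:2]=[CH:5]/[CH:1]=[CH2:6])c1.O=[S:9]=O`

The pair shown is made of two reactions of a single class: from left to right as drawn, a cheletropic loss of sulfur dioxide from a 3-sulfolene to a diene each time.

The tert-butyl member and the 3-nitrophenyl member share one ring skeleton and one set of bond changes. The left-hand side of each is a single molecule: a five-membered ring of four carbons and one sulfur, with two oxygens on the sulfur. The right-hand side of each is two molecules: an open-chain diene and sulfur dioxide. Two bonds break, C2-S9 and C6-S9, and S9 departs with its two oxygens as the sulfur dioxide. In the carbon chain that remains, C2-C5 rises to a double bond and C1-C6 rises to a double bond, while C5-C1 drops to a single bond. The one group that is changed stands on C2, an atom whose bonds change: a tert-butyl group in the tert-butyl member, a 3-nitrophenyl group in the 3-nitrophenyl member. On the left-hand side, C2 is a ring carbon bonded to S9, C5, one hydrogen and this group. On the right-hand side, the group is still on C2, which is now one end of the diene, and C6 is the methylene end at the other terminus. In the 3-nitrophenyl group, the nitro group lies further off, on the benzene ring, meta to the ring carbon bonded to C2.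

Right-hand side less left-hand side, taken between the separate, relaxed molecules of the two sides: that is either member's reaction energy; lower means more negative or less positive, and a lower member is named only where the two differ by more than 1.0 kcal/mol; the level B3LYP-D3(BJ)/def2-SVP and the gas phase are common to the four reaction energies; reactants and products keep the structures optimised at B3LYP-D3(BJ)/def2-SVP, where their harmonic frequencies are computed as well; free energy is meant at 298.15 K, with each molecule as an ideal gas at 1 atm; both reactions split one molecule into two; the entropy gained with the new free motion enters only the free energy, with a minus sign. The tert-butyl member has a reaction energy of 8.7 kcal/mol in electronic energy, the 3-nitrophenyl member one of 3.1 kcal/mol: a difference of 5.6 kcal/mol, and the 3-nitrophenyl member lies lower. For the reaction energy in free energy the calculation returns -8.6 kcal/mol for the tert-butyl member and -13.2 kcal/mol for the 3-nitrophenyl member, so that the 3-nitrophenyl member lies 4.6 kcal/mol lower. The difference, the 3-nitrophenyl member's reaction energy less the tert-butyl member's, is itself a reaction energy: that of a formal exchange, the 3-nitrophenyl member's reaction run forwards and the tert-butyl member's run backwards. The step from electronic energy to free energy changes the reaction energy of the tert-butyl member by -17.3 kcal/mol and that of the 3-nitrophenyl member by -16.3 kcal/mol; that takes the difference from -5.6 kcal/mol to -4.6 kcal/mol: a change of 1.0 kcal/mol. The count for this class covers 365 pairs built from 285 reactions: a reaction energy shifts by 16.4 kcal/mol in the median, a difference by 0.4 kcal/mol (sizes only); eight in ten differences change by 0.8 kcal/mol at most; ranking is possible in electronic energy for 269 pairs: in free energy the ranking comes out the same in 248, opposite in none, too close to call in 21; that count includes this pair. If the pair is a new one of this class, estimate the difference in free energy by the one in electronic energy; eight times out of ten the two lie within 0.8 kcal/mol; of the 269 ranked pairs the ranking survives in 248; single reaction energies are shifted at least twice as much, 16.4 kcal/mol against 0.4 kcal/mol in the median; whether the harmonic treatment is right in itself, these counts do not say. Held against that rule, this pair's difference changes by 1.0 kcal/mol, outside the rule's 0.8 kcal/mol; in electronic energy as in free energy, the lower reaction energy belongs to the 3-nitrophenyl member.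

How often such an estimate holds was counted on some computed cases of the class; for further cases it may hold less often.

With the geometries unchanged, a better level, ωB97M-V/def2-TZVP, gives electronic reaction energies of +16.0 kcal/mol for the tert-butyl member and +13.3 kcal/mol for the 3-nitrophenyl member.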